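Question: how high is the barrier for the ring closure of `[CH2:3]=[CH:5]/[CH:1]=[CH:6]/F` with `[O:7]=[CH:9]C1CC1` to `F[C@H]1C=CC[C@H](C2CC2)O1`, and what does that figure depend on?

Start from the drawn structures. C6, one end of the four-carbon chain C6, C1, C5, C3, bears a fluorine atom, and the other end, C3, is a plain methylene carbon. In the aldehyde, C9 bears a cyclopropyl ring and is doubly bonded to O7. C3-C9 forms and C6-O7 forms, C5-C1 rises to a double bond, and C3-C5, C1-C6 and C9-O7 each drop to a single bond. The reacting atoms form a ring of six atoms at the transition state, which is exo.

The forecaster reasoned that fluorine would push electron density toward C3 and so help the carbon-carbon bond, while it expected the pull of fluorine on C6 to hamper the carbon-oxygen bond. The forecaster thought that the cyclopropyl group would weaken the carbonyl carbon as an electrophile. It therefore expected a barrier typical of an uncatalysed aldehyde adding to a simple diene. For the reaction energy, the forecaster argued that trading two pi bonds for two sigma bonds should release energy, but that the strength of the carbonyl pi bond should hold the release below that of an all-carbon case. The forecaster assumed that fluorine and oxygen on the same carbon would add some stabilisation to the product.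

A convention comes before any energy: what follows is electronic energy at ωB97M-V/def2-TZVP on geometries from B3LYP-D3(BJ)/def2-SVP in the gas phase wherever nothing else is named, with each barrier counted from the separated molecules. For this saddle point the calculation finds a barrier of 26.3 kcal/mol in electronic energy above the separated molecules at ωB97M-V/def2-TZVP//B3LYP-D3(BJ)/def2-SVP in the gas phase. The blind forecast of 26.5 kcal/mol for the barrier in electronic energy above the separated molecules at ωB97M-V/def2-TZVP//B3LYP-D3(BJ)/def2-SVP in the gas phase lies 0.2 kcal/mol over the calculated value and counts as a hit. The product side shows a -33.4 kcal/mol reaction energy in electronic energy between the separate, relaxed molecules of the two sides at ωB97M-V/def2-TZVP//B3LYP-D3(BJ)/def2-SVP in the gas phase. On this second quantity, the blind forecast of -21.0 kcal/mol for the reaction energy in electronic energy between the separate, relaxed molecules of the two sides at ωB97M-V/def2-TZVP//B3LYP-D3(BJ)/def2-SVP in the gas phase lies 12.4 kcal/mol over the calculated value.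

Now the kind of energy. Going from electronic energy to electronic energy with zero-point energy at B3LYP-D3(BJ)/def2-SVP in the gas phase raises the barrier, counted from the separated molecules, by 1.8 kcal/mol. The next kind is enthalpy: going from electronic energy to enthalpy at B3LYP-D3(BJ)/def2-SVP in the gas phase moves the barrier, counted from the separated molecules, by 0.8 kcal/mol, which counts as about the same. With the harmonic free energy the same saddle point stands at a barrier of 41.0 kcal/mol in free energy (harmonic, 1 atm) above the separated molecules at ωB97M-V/def2-TZVP//B3LYP-D3(BJ)/def2-SVP in the gas phase. Treating the low modes after Grimme yields a barrier of 41.6 kcal/mol in free energy (low modes after Grimme, 1 atm) above the separated molecules at ωB97M-V/def2-TZVP//B3LYP-D3(BJ)/def2-SVP in the gas phase. The standard state of a free energy for dissolved species is a fixed reference concentration of each species, in place of the fixed reference pressure used for a gas. Changing the standard state leads to a barrier of 39.1 kcal/mol in free energy (harmonic, 1 M) above the separated molecules at ωB97M-V/def2-TZVP//B3LYP-D3(BJ)/def2-SVP in the gas phase.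

Finally the level of theory, on unchanged geometries: the barrier in electronic energy above the separated molecules in the gas phase, always with the saddle point and the minima on both sides as optimised at B3LYP-D3(BJ)/def2-SVP, comes to 22.0 kcal/mol at B3LYP-D3(BJ)/def2-SVP, 21.5 kcal/mol at B3LYP-D3(BJ)/6-31G(d), 26.2 kcal/mol at M06-2X/def2-TZVP and 26.3 kcal/mol at ωB97M-V/def2-TZVP. Against the level of the geometry, set against B3LYP-D3(BJ)/def2-SVP, B3LYP-D3(BJ)/6-31G(d)//B3LYP-D3(BJ)/def2-SVP moves the barrier, counted from the separated molecules, by 0.5 kcal/mol, which counts as about the same, both in electronic energy in the gas phase. Set against B3LYP-D3(BJ)/def2-SVP, M06-2X/def2-TZVP//B3LYP-D3(BJ)/def2-SVP raises the barrier, counted from the separated molecules, by 4.2 kcal/mol, both in electronic energy in the gas phase.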